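The two starting materials as drawn are `C/[C:1](=[CH:9]\N)[CH2:8][C:3](=O)O` and `C/[C:1](=[CH:9]\N)[CH2:8][CH:3]=O`. Each has a methyl group on C1, an amino group on C9, a double bond C1-C9, and a methylene carbon C8 between C1 and the carbonyl carbon C3. The one difference is the group on C3: a hydroxy group in one, a hydrogen in the other. That group sits on an atom that itself changes partners. C8-C3 breaks, C1-C3 forms and C8-C9 forms, while C1-C9 drops to a single bond. The reacting atoms form a ring of four atoms at the transition state.

From the structures alone, the forecaster pictured C3 bridged between C8 and C1 at the transition state. It reasoned that the barrier would hang on how well C3 could accept electrons in that bridged position. The forecaster argued that the hydrogen member should be a good acceptor there, while the hydroxy oxygen would feed its lone pair into the carbonyl and weaken that demand. It thought that this conjugation would also steady the hydroxy reactant and would be partly lost on the way to the bridge. The forecaster concluded that the hydrogen member would have the lower barrier, and it guessed a figure for the gap between the two members.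

The level is ωB97M-V/def2-TZVP//B3LYP-D3(BJ)/def2-SVP in the gas phase and the energies are given in electronic energy, unless something else is named; a barrier is counted from the minimum at the reactant end of the path. On the order of the two barriers, the blind forecast that the hydrogen member would have the lower barrier holds: the barrier in electronic energy above the minimum at the reactant end of the path at ωB97M-V/def2-TZVP//B3LYP-D3(BJ)/def2-SVP in the gas phase for the hydrogen member, 61.0 kcal/mol, is lower than that for the hydroxy member, 74.5 kcal/mol. For the size of the gap, the blind forecast of 3.0 kcal/mol for the gap by which the hydrogen member would lie below the other, both barriers taken in electronic energy above the minimum at the reactant end of the path at ωB97M-V/def2-TZVP//B3LYP-D3(BJ)/def2-SVP in the gas phase, came out 10.5 kcal/mol too small. In the calculation, the barrier in electronic energy above the minimum at the reactant end of the path at ωB97M-V/def2-TZVP//B3LYP-D3(BJ)/def2-SVP in the gas phase of the hydroxy member lies 13.5 kcal/mol above that of the hydrogen member.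

What does each saddle point look like? By bond order is meant the Wiberg bond order in the IAO basis, by charge the IAO charge, at B3LYP-D3(BJ)/def2-SVP. The changed group sits on C3. The two bonds at that atom are the ones to ask about now. At the breaking bond, C8-C3 at the transition state of the hydrogen member, 1.77 Å, is longer than that bond at the transition state of the hydroxy member, 1.73 Å. At the new bond on C3, C1-C3 at the transition state of the hydrogen member, 1.51 Å, and C3-C1 at the transition state of the hydroxy member, 1.50 Å, are about the same. On the ring-closing side, C8-C9 at the transition state of the hydrogen member, 2.29 Å, and that bond at the transition state of the hydroxy member, 2.28 Å, are about the same.

Each member can then be read on its own. C1-C3 is further along than C8-C9 at the transition state of the hydrogen member, and at the transition state of the hydrogen member, C1-C3 is further along than C8-C3. Turning to the hydroxy member, C3-C1 is further along than C8-C9 at the transition state of the hydroxy member, and at the transition state of the hydroxy member, C3-C1 is further along than C8-C3. The transition state is central in both members.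

The charges on the four reacting carbons can be set side by side as well. At C3, the carbon that carries the changed group, the charge on C3 at the transition state of the hydroxy member, 0.48 e, is more positive than that at the transition state of the hydrogen member, 0.21 e. Around the ring, the charge on C8 at the transition state of the hydrogen member, -0.38 e, and that at the transition state of the hydroxy member, -0.37 e, are about the same, and the charge on C1 at the transition state of the hydrogen member, -0.04 e, and that at the transition state of the hydroxy member, -0.04 e, are about the same. At the amino end, the charge on C9 at the transition state of the hydrogen member, 0.09 e, and that at the transition state of the hydroxy member, 0.11 e, are about the same.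

The step ends at the cyclopropanes `CC1(C(=O)O)CC1N` and `CC1(C=O)CC1N`, and the reaction energy in electronic energy between the minima at the two ends of the path at ωB97M-V/def2-TZVP//B3LYP-D3(BJ)/def2-SVP in the gas phase for the hydroxy member, 7.7 kcal/mol, is higher than that for the hydrogen member, 3.7 kcal/mol. For comparison, the hydrogen member has a barrier of 61.1 kcal/mol in electronic energy above the minimum at the reactant end of the path at B3LYP-D3(BJ)/def2-SVP in the gas phase for the hydrogen member. The hydroxy member has a barrier of 75.9 kcal/mol in electronic energy above the minimum at the reactant end of the path at B3LYP-D3(BJ)/def2-SVP in the gas phase for the hydroxy member.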